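The carbons whose bonds change carry their labels in the drawing: `CC[C@@H:9]1O[CH2:1][CH:7]=[CH:4]1>>CC[c:9]1o[cH:1][cH:7][cH:4]1.[H][H]`. As drawn, from left to right, this step is a loss of dihydrogen from a five-membered ring (a 1,4-elimination across the ring). One bond forms, H9-H1, and two break, H9-C9 and C1-H1. The left side is a single molecule, a dihydrofuran: a five-membered ring of one oxygen and four carbons, with one ethyl group on it and one carbon-carbon double bond in it. That double bond is C4-C7. The oxygen links C9 and C1, the two carbons that give up hydrogen. C9 carries the ethyl group and H9, is bonded to C4, and is a stereocentre as drawn. C1 is a methylene carbon: it carries H1 and one further hydrogen, and it is bonded to C7. The right side is two molecules, ethylfuran and dihydrogen. In the furan, C9-C4 rises to a double bond, C7-C1 rises to a double bond, and C4-C7 drops to a single bond. Reaction energies are differences between the separate, relaxed molecules of the two sides; the comparison is of electronic energies in the gas phase; both levels are run on one set of geometries, from B3LYP-D3(BJ)/def2-SVP. From B3LYP/def2-SVP to B3LYP-D3(BJ)/def2-SVP this step's reaction energy goes from 9.3 kcal/mol to 11.7 kcal/mol: a shift of +2.4 kcal/mol. Among the 210 steps counted for this class, the median shift is +1.7 kcal/mol and eight of ten fall between +1.4 kcal/mol and +2.1 kcal/mol; this step, one of those counted, lies over that span. Given a further step of the class, add 1.7 kcal/mol to its reaction energy at B3LYP/def2-SVP to estimate the one at B3LYP-D3(BJ)/def2-SVP, give or take 0.4 kcal/mol (how far that span reaches from its median); what the margin covers is the shift's spread among the counted steps, not the error of either level. For this step the rule yields 9.3 kcal/mol plus 1.7 kcal/mol, that is 11.0 kcal/mol, against 11.7 kcal/mol at B3LYP-D3(BJ)/def2-SVP, 0.7 kcal/mol away, outside the margin.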